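On seeing the structures, the first thing to ask is which group travels in `O[CH:3]=[O:5].CC[C:4](O)([OH:2])[CH3:6]>>CC[C:4](O)=[O:2].O[CH:3]([OH:5])[CH3:6]`. The methyl carbon C6 leaves C4 for C3, and H2 leaves O2 for O5. C4 carries two hydroxyl groups, an ethyl group and C6, while C3 carries a hydroxyl group, a hydrogen and the doubly bonded O5. Two bonds must form, C3-C6 and O5-H2, and two must break, C6-C4 and H2-O2. C4-O2 rises to a double bond and C3-O5 drops to a single bond. In the terms used here, partner A is `CC[C:4]([CH3:6])(O)[OH:2]`, which bears O2, C4, C6 and H2, and partner B is `[O:5]=[CH:3]O`, which bears C3 and O5.

The forecaster pictured a concerted group transfer through a six-membered cyclic arrangement. It reasoned that moving a saturated carbon between two carbons would be intrinsically costly. C6 would have to be partly bonded to C4 and C3 at once, with its substituents forced toward a planar arrangement. Neither carbon-carbon bond should enjoy much stabilization from the adjacent oxygens. The barrier should reflect that cost. The hydrogen transfer between the two oxygens was thought to be cheap and should run ahead of the carbon migration. The forecaster argued that exchanging one hydrate for another and one acid for another should leave the step close to thermoneutral. It inferred that the transition state should sit roughly midway along the path. The forecaster concluded that C6-C4 should be partly broken at the transition state, that the proton transfer to O5 should be advanced but unfinished, and that the transition state should be central overall.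

Energies come next. The level is ωB97M-V/def2-TZVP//B3LYP-D3(BJ)/def2-SVP in the gas phase and the energies are given in electronic energy, unless something else is named; a barrier is counted from the separated molecules. Between the two sides of the equation stands a reaction energy in electronic energy between the separate, relaxed molecules of the two sides at ωB97M-V/def2-TZVP//B3LYP-D3(BJ)/def2-SVP in the gas phase that comes to -3.3 kcal/mol. The transition state exacts a price from each partner. The electronic distortion energy of partner A at B3LYP-D3(BJ)/def2-SVP in the gas phase, 103.9 kcal/mol, is larger than that of partner B, 16.7 kcal/mol. The 103.9 kcal/mol of electronic energy to distort partner A, the 16.7 kcal/mol of electronic energy to distort partner B and the electronic interaction energy of -60.0 kcal/mol between them add up to the barrier of 60.6 kcal/mol in electronic energy above the separated molecules at B3LYP-D3(BJ)/def2-SVP in the gas phase. The step as a whole faces a 72.6 kcal/mol barrier in electronic energy above the separated molecules at ωB97M-V/def2-TZVP//B3LYP-D3(BJ)/def2-SVP in the gas phase. The blind forecast of 58.0 kcal/mol for the barrier in electronic energy above the separated molecules at ωB97M-V/def2-TZVP//B3LYP-D3(BJ)/def2-SVP in the gas phase lies 14.6 kcal/mol under the calculated value.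

The geometry of the saddle point comes into view with the travelling hydrogen. The bond it leaves starts out as H2-O2 measuring 0.98 Å at the reactant end of the path, and the optimised structure has H2-O2 measuring 1.29 Å at the transition state. The bond it enters appears in the product as O5-H2 measuring 0.97 Å at the product end of the path. The saddle point holds O5-H2 measuring 1.11 Å at the transition state. The forecast of 1.15 Å for O5-H2 is 0.04 Å longer than the calculated value and counts as a hit.

The carbon framework is the other half of the ring of six atoms. The new carbon-carbon bond appears in the product as C3-C6 measuring 1.53 Å at the product end of the path, and the saddle point holds C3-C6 measuring 2.27 Å at the transition state. The other carbon-carbon bond starts out as C6-C4 measuring 1.53 Å at the reactant end of the path. In the optimised structure there stands C6-C4 measuring 2.28 Å at the transition state. The forecast of 2.10 Å for C6-C4 is 0.18 Å shorter than the calculated value.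

Two further measures describe the saddle point. By bond order is meant the Wiberg bond order in the IAO basis, by charge the IAO charge, at B3LYP-D3(BJ)/def2-SVP. The travelling carbon starts with a charge of -0.42 e on C6 at the reactant end of the path and reaches a charge of -0.61 e on C6 at the transition state. Between the two molecules the calculation shows a net charge of 0.01 e on partner A at the transition state and a net charge of -0.01 e on partner B at the transition state. For the two carbon-carbon bonds the structure has a bond order of 0.35 for C3-C6 at the transition state and a bond order of 0.39 for C6-C4. For the two bonds to H2 it has a bond order of 0.52 for O5-H2 and a bond order of 0.34 for H2-O2. C3-C6 stands at 35% of its change in bond order, while C6-C4 stands at 60% of its change in bond order. O5-H2 stands at 59% of its change in bond order, and H2-O2 stands at 60% of its change in bond order. The four bonds as a set show a synchronicity of 0.89 at the transition state. On average the four forming and breaking bonds stand at 54% of their change in bond order at the transition state. The blind forecast that the transition state would be central holds: this is a central transition state.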